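`COC(=O)[C:4](C#N)=[N+:8]=[N-:5].O=C[CH:9]=[CH2:6]`

Let us start with the ring, and you can trace it with a finger. Five atoms take part: C4, N8, N5, C9 and C6. Three of them come from the diazo compound `COC(=O)[C:4](C#N)=[N+:8]=[N-:5]`, where C4 carries a methyl ester group and a cyano group and is tied through N8 to the terminal N5. The other two come from the alkene `O=C[CH:9]=[CH2:6]`, where C9 bears the aldehyde group and C6 is the methylene end. The whole change is `COC(=O)[C:4](C#N)=[N+:8]=[N-:5].O=C[CH:9]=[CH2:6]>>COC(=O)[C@@:4]1(C#N)[N:8]=[N:5][C@H:9](C=O)[CH2:6]1`.

What has to happen for the product `COC(=O)[C@@:4]1(C#N)[N:8]=[N:5][C@H:9](C=O)[CH2:6]1` to appear? Two bonds form: C4-C6 is a new bond, and N5-C9 is a new bond as well. Inside the two partners the drawing changes too. C4-N8 drops to a single bond, and C6-C9 drops to a single bond. The ring of the drawn product then holds C4 and C9 as its two stereocentres, with a nitrogen-nitrogen double bond between them on one side and the methylene carbon on the other.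

That leaves you with questions the drawing cannot answer. How many stages does the path have? Where on it does the transition state lie? How high is the climb? And how do the two new bonds stand at chosen points on the way?

You need two conventions in hand for the walk. On energies, barriers are counted from the complex of the two partners; unless something else is named they are given in electronic energy, in the gas phase, at B3LYP-D3(BJ)/def2-SVP. On bonding, the bond orders are of Wiberg's kind, in the IAO basis.

Take the number of stages to begin with: the path runs in one stage. There is then a single saddle point to locate, and no intermediate to look for.

Now set off from the reactant end and look at the two gaps that have to close, the one between the diazo carbon and the methylene end, and the one between the terminal nitrogen and the carbon next to the aldehyde. In the calculation, at 27% of the stretch of the path in which the bonds change the electronic energy at B3LYP-D3(BJ)/def2-SVP in the gas phase is 19.1 kcal/mol above the complex of the two partners, with C4-C6 at 2.30 Å (bond order 0.23), N5-C9 at 2.38 Å (0.16).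

Where is the top? Following the path onward, the transition state comes at 41% of the stretch of the path in which the bonds change. How does that rank? Here judged by how far the bond changes have come, the transition state is early.

And what of the two new bonds, each taken by itself? For the carbon-carbon contact, C4-C6 is half changed at 46% of the stretch of the path in which the bonds change. For the nitrogen-carbon contact, N5-C9 is half changed at 56% of that stretch.

Move on past the saddle point and look again at the same two distances, and at what has become of the energy. On the product side, at 73% of the stretch of the path in which the bonds change the electronic energy at B3LYP-D3(BJ)/def2-SVP in the gas phase is 7.5 kcal/mol above the complex of the two partners, with C4-C6 at 1.69 Å (bond order 0.85), N5-C9 at 1.96 Å (0.65).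

One question remains: how high is the climb? For the path you have just walked the computed result is a barrier in electronic energy above the complex of the two partners at B3LYP-D3(BJ)/def2-SVP in the gas phase that comes to 21.4 kcal/mol. A second treatment on the same geometries yields a barrier in electronic energy above the complex of the two partners at ωB97M-V/def2-TZVP//B3LYP-D3(BJ)/def2-SVP in the gas phase that comes to 23.8 kcal/mol.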